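I start at the drawing. `CN(C)c1cc(N2CCC([C:6](=[O:1])[N:5]3[CH2:2][CH2:9][CH:7]([CH3:4])[CH2:3][CH2:8]3)CC2)ncn1` At the far end I find a dimethylamino group on a pyrimidine ring. The origin of both energies and geometries is a neural network potential, OrbMol v2. I keep walking. A single ring carbon of the pyrimidine separates the carbon bearing that group from the carbon bearing the nitrogen of a first piperidine ring. I cross this piperidine to the carbon opposite its nitrogen. That carbon carries C6, a carbonyl carbon with O1 on it. From C6 I step to N5, and now I stand on an amide nitrogen. N5 belongs to a second piperidine ring. I trace it: C9-C2-N5-C8-C3-C7, and C7 closes back onto C9. C7 sits opposite N5 and carries the methyl group C4. C2 and C8 flank N5. This second ring is my moving part. What happens here is a piperidine ring leaving its chair. The first piperidine, the pyrimidine and the dimethylamino group only ride along at the end of the amide.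

The drawing leaves me with questions. Which way does C4 point from C7? In the chair, C4 on C7 is axial. Is this chair the lower chair? Whether this chair is the lower of the two was not computed. Where does the ring go? From the chair the ring goes over to a boat-like form. Does N5 stay flat as the ring moves? At the transition state the total of the bond angles around N5 comes to 360°; it is about 360° in the chair and about 360° in the boat-like form. How deep is the ring fold at each point? In the chair the total pucker of the ring is 0.55 Å, at the saddle point 0.61 Å, in the boat-like form 0.74 Å. Does the amide twist about N5-C6 on the way? The tilt about N5-C6, counted from flat, is about 5° at the saddle.

Now I turn to the energies. Barriers count from the first minimum, in gas-phase electronic energy, if nothing else is said. I write down a climb of 6.9 kcal/mol in electronic energy to the saddle point, and beside it I write 7.1 kcal/mol as the free energy of activation at 298 K (low modes treated after Grimme). The path started from one initial conformer. Counted from the start, the final form is 4.2 kcal/mol higher in electronic energy. I also note a return barrier of 2.7 kcal/mol in electronic energy from the boat-like form. The potential was fitted to ωB97M-V in def2-TZVPD. In free energy at 298 K, the end minus the start is 3.6 kcal/mol. I mark where my walk stops. This is the first leg of a ring inversion; the way on to the other chair was not computed.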